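`C[C@H:7]1[CH:4]=[C:8](c2cccc(Cl)c2)[CH2:3][C:2](=O)[O:6]1`

A methyl group sits on C7, a phenyl group with a chlorine atom in the meta position sits on C8, and a carbonyl oxygen sits on C2 in the reaction as drawn: `C[C@H:7]1[CH:4]=[C:8](c2cccc(Cl)c2)[CH2:3][C:2](=O)[O:6]1>>C/[CH:7]=[CH:4]/[C:8](c1cccc(Cl)c1)=[CH2:3].O=[C:2]=[O:6]`. As drawn, from left to right, this step is a retro-hetero-Diels-Alder loss of carbon dioxide from a 3,6-dihydro-2-pyranone to a diene. The reactant holds a six-membered ring of five carbons and one oxygen, which runs O6, C2, C3, C8, C4, C7 and back to O6. C2 is the carbonyl carbon of a cyclic ester, and O6 is the ester oxygen that links it to C7. C3 is a methylene group between C2 and C8. C4 carries one hydrogen and is drawn with a double bond to C8. C7 also carries one hydrogen and is the one stereocentre of the reactant. Two ring bonds break, C3-C2 and C7-O6, and these are the two neighbours of O6-C2 in the ring. O6-C2 rises to a double bond, and C2 then bears two oxygens in carbon dioxide, `O=C=O`. In the four-carbon chain C3, C8, C4, C7, the bond C3-C8 rises to a double bond, C8-C4 drops to a single bond and C4-C7 rises to a double bond. In the diene `[CH2:3]=[C:8](/[CH:4]=[CH:7]/C)c1cccc(Cl)c1`, C3 is a methylene end, and C7 is an alkene carbon at the opposite end of the chain. The C4-C7 double bond is drawn trans, with the methyl group and C8 on opposite sides. Every structure stays as optimised in the gas phase; a solvent model changes the energy alone; as its zero a barrier has the reactant at its lowest located minimum; every barrier here is an electronic energy at B3LYP-D3(BJ)/def2-SVP. In a conductor-like polarizable continuum model of acetonitrile this step's barrier is 30.0 kcal/mol; in the SMD (solvation model based on density) continuum model of acetonitrile it is 31.0 kcal/mol: a change of +1.0 kcal/mol. Among the steps counted for the class, 493 in all, the same change of model shifts the barrier by +0.7 kcal/mol in the median, and by +0.3 kcal/mol to +1.1 kcal/mol in eight of ten; this step is one of the counted; it lies within that span. Should a further step of the class come up, to get the barrier in the SMD model of acetonitrile, add 0.7 kcal/mol to the one in the conductor-like model of acetonitrile, the margin being 0.4 kcal/mol (so far does the span reach from its median); the margin is as wide as the shift scatters in the class and says nothing of a model's accuracy; with 0.4 kcal/mol of margin on 0.7 kcal/mol, eight cases of ten share the sign of the shift, while its size runs from +0.3 kcal/mol to +1.1 kcal/mol. On the present step 30.0 kcal/mol plus 0.7 kcal/mol comes out at 30.7 kcal/mol; in the SMD model of acetonitrile the calculation finds 31.0 kcal/mol, a distance of 0.3 kcal/mol, inside the margin; with nothing added the gap would be 1.0 kcal/mol.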